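Which bond gets moving first in this step, the one being made or the one being lost?

The step as drawn is `CN(C)[C:9](=[S:8])[O:2][CH2:3]/[CH:6]=[CH:4]/c1cccc(F)c1>>CN(C)[C:9]([S:8][C@@H:4](c1cccc(F)c1)[CH:6]=[CH2:3])=[O:2]`. As drawn, from left to right, this step is a [3,3] rearrangement of an O-allylic thiono compound to the S-allylic thiolo compound, drawn as one step.

What has to change? S8-C4 forms and O2-C3 breaks. Along the carbon chain, C3-C6 rises to a double bond and C6-C4 drops to a single bond. In the thiocarbamate part, C9-O2 rises to a double bond and S8-C9 drops to a single bond.

What sits on the reacting atoms? C9 carries the dimethylamino group, C4 carries the fluorine-bearing aryl ring, and C3 is a methylene end in the reactant.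

How long are the two bonds at the saddle point? The six reacting atoms form a ring there, in a chair shape, with S8-C4 at 2.64 Å and O2-C3 at 1.94 Å at the transition state. The two ends of the path supply the reference lengths: O2-C3 measuring 1.44 Å at the reactant end of the path and S8-C4 measuring 1.86 Å at the product end of the path.

How far has each bond come? For this question, the bond orders are of Wiberg's kind, in the IAO basis and the charges are IAO charges, at B3LYP-D3(BJ)/def2-SVP. In the calculation, S8-C4 stands at 27% of its change in bond order at the transition state, and O2-C3 stands at 57% of its change in bond order. Along the path S8-C4 lags behind O2-C3, and along the path the bonds change in one stage.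

Where between reactant and product does this point lie? The saddle point is central, and the two forming and breaking bonds have made 42% of their change in bond order on average at the transition state.

Which bond carries the motion across the saddle point? The optimised structure has a single imaginary frequency of 346i cm-1, and of the stretching of the two forming and breaking bonds in the imaginary mode, O2-C3 makes up 81%.

Which of the two heteroatoms takes on negative charge on the way up? The calculation places -0.33 e on O2 at the reactant end of the path and -0.45 e on O2 at the transition state. Sulfur, for its part, has -0.31 e on S8 at the reactant end of the path and -0.25 e on S8 at the transition state.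

How high is the climb, and where does the step end? The level is ωB97M-V/def2-TZVP//B3LYP-D3(BJ)/def2-SVP in the gas phase, the energies are given in free energy (harmonic, 1 atm) and a barrier is counted from the reactant at its lowest located minimum, unless something else is named. The climb comes out as a barrier of 32.0 kcal/mol at ωB97M-V/def2-TZVP//B3LYP-D3(BJ)/def2-SVP in the gas phase, in free energy (harmonic, 1 atm), above the reactant at its lowest located minimum. The step ends at a reaction energy of -9.3 kcal/mol at ωB97M-V/def2-TZVP//B3LYP-D3(BJ)/def2-SVP in the gas phase, in free energy (harmonic, 1 atm), between the reactant and the product, each at its lowest located minimum.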